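What exactly is the barrier of this step, when several numbers can be quoted for it?

Let us begin with the drawing: `[CH2:1]=[N+:9]=[N-:6].CC(C)[C:4]1=[CH:2]CCC1>>CC(C)[C@@:4]12CCC[C@@H:2]1[N:6]=[N:9][CH2:1]2`. C4 carries the isopropyl group and belongs to a five-membered ring. C2 stands next to it and carries one hydrogen. C1 is the methylene end of the dipole, N9 is its middle atom and N6 is its terminal nitrogen. C1-C4 forms, N6-C2 forms, and C4-C2 and C1-N9 each drop to a single bond. A new five-membered ring closes onto the old one.

The step drawn here, read from left to right, is a 1,3-dipolar cycloaddition of a diazo compound to an alkene.

The forecaster reasoned that the alkene would have no strong polarisation to steer the orientation. It expected C1 to be forced against the branched group on C4. The forecaster judged this to be the disfavoured orientation. It expected a barrier above what a simple terminal alkene would show.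

For the overall change the forecaster expected a strongly favourable energy, since a pi bond and the weak dipole framework would give way to two new sigma bonds. It reasoned that the lost alkene substitution, the new quaternary carbon beside the isopropyl group and the fusion of two five-membered rings would work against this. The forecaster concluded that the energy released would be somewhat less than for a simple alkene.

Now to the saddle point itself. Unless something else is named, barriers are counted from the separated molecules and given in electronic energy, in the gas phase, at ωB97M-V/def2-TZVP//B3LYP-D3(BJ)/def2-SVP. For the bare electronic energy, the calculation gives a barrier of 19.1 kcal/mol in electronic energy above the separated molecules at ωB97M-V/def2-TZVP//B3LYP-D3(BJ)/def2-SVP in the gas phase. The blind forecast of 21.0 kcal/mol for the barrier in electronic energy above the separated molecules at ωB97M-V/def2-TZVP//B3LYP-D3(BJ)/def2-SVP in the gas phase came out 1.9 kcal/mol too high, which counts as a hit.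

With zero-point energy included, the climb is a barrier of 20.9 kcal/mol in electronic energy with zero-point energy above the separated molecules at ωB97M-V/def2-TZVP//B3LYP-D3(BJ)/def2-SVP in the gas phase. Enthalpy gives a barrier of 19.9 kcal/mol in enthalpy above the separated molecules at ωB97M-V/def2-TZVP//B3LYP-D3(BJ)/def2-SVP in the gas phase.

The free energy of activation is the difference in free energy, enthalpy minus temperature times entropy, between the transition state and its starting molecules. The harmonic treatment yields a barrier of 33.1 kcal/mol in free energy (harmonic, 1 atm) above the separated molecules at ωB97M-V/def2-TZVP//B3LYP-D3(BJ)/def2-SVP in the gas phase. Treating the low modes after Grimme yields a barrier of 33.1 kcal/mol in free energy (low modes after Grimme, 1 atm) above the separated molecules at ωB97M-V/def2-TZVP//B3LYP-D3(BJ)/def2-SVP in the gas phase. Changing the standard state brings us to a barrier of 31.2 kcal/mol in free energy (low modes after Grimme, 1 M) above the separated molecules at ωB97M-V/def2-TZVP//B3LYP-D3(BJ)/def2-SVP in the gas phase.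

Where does the step lead? The step ends with a -29.1 kcal/mol reaction energy in electronic energy between the minima at the two ends of the path at B3LYP-D3(BJ)/def2-SVP in the gas phase. The path also carries a -36.2 kcal/mol reaction energy in electronic energy between the minima at the two ends of the path at ωB97M-V/def2-TZVP//B3LYP-D3(BJ)/def2-SVP in the gas phase. The reaction shows a -39.6 kcal/mol reaction energy in electronic energy between the separate, relaxed molecules of the two sides at ωB97M-V/def2-TZVP//B3LYP-D3(BJ)/def2-SVP in the gas phase. As for the energy of the whole reaction, the blind forecast of -32.0 kcal/mol for the reaction energy in electronic energy between the separate, relaxed molecules of the two sides at ωB97M-V/def2-TZVP//B3LYP-D3(BJ)/def2-SVP in the gas phase came out 7.6 kcal/mol too high.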